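Exam question: in the reaction `O=c1o[cH:8][cH:5][cH:3][c:4]1Cl.CC(C)(C)[C:2]#[CH:9]>>CC(C)(C)[C:2]1=[CH:9][C@@:4]2(Cl)C(=O)O[C@@H:8]1[CH:5]=[CH:3]2`, which bonds change, and what barrier does the calculation give for this step and for a next one of its class? The step drawn here, read from left to right, is a Diels-Alder reaction of a 2-pyrone with an alkyne. Two bonds have to be made, C4-C9 and C8-C2. Four others change their order, and none is cut. In a Kekulé form of the pyrone, C4-C3 and C5-C8 are the two ring double bonds, and each drops to a single bond, while C3-C5, the single bond between them, rises to a double bond. In the alkyne, the triple bond C9-C2 drops to a double bond.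

The pyrone is a six-membered ring that holds one ring oxygen and a carbonyl carbon joined to it. From that oxygen the ring runs through C8, C5, C3 and C4 back to the carbonyl carbon. C8, C5 and C3 each carry a hydrogen. C4 stands next to the carbonyl carbon and carries the chlorine. The other molecule is a terminal alkyne: C9 carries a hydrogen and C2 carries a tert-butyl group. So C4-C9 joins the chlorine-bearing carbon to the hydrogen-bearing end of the alkyne, and C8-C2 joins the oxygen-bearing carbon to the end with the tert-butyl group.

The product is a bicyclic lactone. Its new six-membered carbon ring runs C4, C9, C2, C8, C5, C3, and the carbonyl carbon and ring oxygen bridge C4 and C8. C4 now has four single bonds, to chlorine, C3, C9 and the carbonyl carbon.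

The geometries come from B3LYP-D3(BJ)/def2-SVP; the barriers, electronic energies in the gas phase, count from the separated molecules. Between B3LYP-D3(BJ)/def2-SVP and B3LYP-D3(BJ)/def2-TZVP this step's barrier moves by +3.7 kcal/mol: from 18.2 kcal/mol to 21.9 kcal/mol. For that change the class's median is +3.7 kcal/mol over 77 steps computed alike; eight of ten lie between +3.1 kcal/mol and +4.6 kcal/mol; this step lies inside that span. What to allow for on a next step of this class computed alike: 0.9 kcal/mol around the barrier at B3LYP-D3(BJ)/def2-SVP with the class's median added, as in eight of ten or more of these steps. On this step itself 18.2 kcal/mol with the median added gives 21.9 kcal/mol, 0.0 kcal/mol from the 21.9 kcal/mol at B3LYP-D3(BJ)/def2-TZVP: within that allowance; without the median added the miss is 3.7 kcal/mol; this step is one of the 77 steps counted.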